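`C/[N+:3]([O-:8])=[N:9]/C(F)(F)F.CO[C:7]#[CH:1]`

Two bonds have to be made, N9-C7 and O8-C1, and nothing is taken on trust until a number stands behind it. In `C/[N+:3]([O-:8])=[N:9]/C(F)(F)F`, N9 is the nitrogen that carries the trifluoromethyl group, N3 is the nitrogen that carries the methyl group, and O8 is the oxygen on N3. In `[CH:1]#[C:7]OC`, C7 is the alkyne carbon that bears the methoxy group and C1 is the alkyne carbon that bears the hydrogen. The labels fix the direction of the joining: the methoxy-bearing carbon goes to nitrogen and the hydrogen-bearing carbon goes to oxygen.

No bond is drawn as breaking outright. N9-N3 is drawn double in the reactant and drops to a single bond in the product. C7-C1 is drawn triple in the reactant and double in the product. The atoms N3, N9, C7, C1 and O8 then make up the ring of `CO[C:7]1=[CH:1][O:8][N:3](C)[N:9]1C(F)(F)F`, a ring of five atoms. In that ring the methoxy group is on C7, the hydrogen on C1, the methyl group on N3 and the trifluoromethyl group on N9.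

What has to be known? How high is the top of the path? Where does the transition state lie? Does anything stop on the way? Do the two new bonds change together or one after the other? The drawing answers none of these, so each must wait for a number.

Any number needs its terms. Here energies are given in electronic energy at B3LYP-D3(BJ)/def2-SVP in the gas phase, unless something else is named, and a barrier is counted from the complex of the two partners. Also, bond orders are Wiberg bond orders in the IAO basis.

Start at the reactant end of the stretch and look at the two distances between the partners. At 3% of the stretch of the path in which the bonds change the electronic energy at B3LYP-D3(BJ)/def2-SVP in the gas phase is 13.7 kcal/mol above the complex of the two partners, with N9-C7 at 2.63 Å (bond order 0.05), O8-C1 at 2.42 Å (0.07).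

Next comes the top of the path, and the question of its height. The calculation gives a barrier of 25.2 kcal/mol in electronic energy above the complex of the two partners at B3LYP-D3(BJ)/def2-SVP in the gas phase; beside it stands a barrier of 30.8 kcal/mol in electronic energy above the complex of the two partners at ωB97M-V/def2-TZVP//B3LYP-D3(BJ)/def2-SVP in the gas phase.

Where on the path does this top stand? The transition state lies at 40% of the stretch of the path in which the bonds change. Going by the bonds, does that place it nearer the reactant end or the product end? Judged by how far the bond changes have come, the transition state is early.

Is there a resting point between the complex and the ring, an intermediate that a careful reader has to allow for? The path runs in one stage.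

That leaves the two new bonds themselves, each to be followed on its own: do they change together or one after the other? N9-C7 reaches half of its change at 56% of the stretch of the path in which the bonds change, and O8-C1 reaches half of its change at 49% of that stretch.

Now the product end of the stretch, where the same two distances are the ones to read. At 99% of the stretch of the path in which the bonds change the electronic energy at B3LYP-D3(BJ)/def2-SVP in the gas phase is 26.0 kcal/mol below the complex of the two partners, with N9-C7 at 1.60 Å (bond order 0.86), O8-C1 at 1.40 Å (1.02).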